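`Cl[B:3](Cl)[CH2:5]/[CH:4]=[CH:1]/c1cccnc1`

In the structures as drawn, boron B3 carries two chlorine atoms and sits on the methylene end C5 of a three-carbon chain. C4 stands in the middle of that chain, double-bonded to C1, and C1 bears a pyridine ring. The step is `Cl[B:3](Cl)[CH2:5]/[CH:4]=[CH:1]/c1cccnc1>>Cl[B:3](Cl)[C@H:1](c1cccnc1)[CH:4]=[CH2:5]`. The step drawn here, read from left to right, is a 1,3-borotropic shift of an allylboron compound.

Reading across the arrow, B3-C1 forms and B3-C5 breaks in the same step. C5-C4 rises to a double bond and C4-C1 drops to a single bond. The two chlorine atoms stay on boron and the pyridine ring stays on C1. In the product, C1 carries four different groups: boron, the pyridine ring, hydrogen and the new vinyl group.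

The saddle point and the minima on both sides were optimised at B3LYP-D3(BJ)/def2-SVP, and every other level here is a single point on those geometries. What does the barrier to this boron migration come to at the geometry's own level, and what at the two single-point levels? What does each level give for the reaction energy, and how far do the numbers differ from level to level? The discussion stays with this one saddle point.

Unless something else is named, barriers are counted from the reactant at its lowest located minimum and given in electronic energy, in the gas phase, at B3LYP-D3(BJ)/def2-SVP. For the passage of boron from C5 to C1, the calculation gives a barrier of 26.1 kcal/mol at B3LYP-D3(BJ)/def2-SVP in the gas phase, in electronic energy, above the reactant at its lowest located minimum. The step as a whole carries a reaction energy of 6.2 kcal/mol at B3LYP-D3(BJ)/def2-SVP in the gas phase, in electronic energy, between the reactant and the product, each at its lowest located minimum.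

The first single-point level brings a barrier of 21.7 kcal/mol at PBE0-D3(BJ)/def2-TZVP//B3LYP-D3(BJ)/def2-SVP in the gas phase, in electronic energy, above the reactant at its lowest located minimum. For the step as a whole, the counterpart is a reaction energy of 6.5 kcal/mol at PBE0-D3(BJ)/def2-TZVP//B3LYP-D3(BJ)/def2-SVP in the gas phase, in electronic energy, between the reactant and the product, each at its lowest located minimum. Set against B3LYP-D3(BJ)/def2-SVP, PBE0-D3(BJ)/def2-TZVP//B3LYP-D3(BJ)/def2-SVP lowers the barrier, counted from the reactant at its lowest located minimum, by 4.4 kcal/mol; both barriers are in electronic energy in the gas phase.

The second single-point level brings a barrier of 24.1 kcal/mol at ωB97X-D/6-311+G(d,p)//B3LYP-D3(BJ)/def2-SVP in the gas phase, in electronic energy, above the reactant at its lowest located minimum. For the step as a whole, the counterpart is a reaction energy of 5.1 kcal/mol at ωB97X-D/6-311+G(d,p)//B3LYP-D3(BJ)/def2-SVP in the gas phase, in electronic energy, between the reactant and the product, each at its lowest located minimum. Set against B3LYP-D3(BJ)/def2-SVP, ωB97X-D/6-311+G(d,p)//B3LYP-D3(BJ)/def2-SVP lowers the barrier, counted from the reactant at its lowest located minimum, by 2.0 kcal/mol; both barriers are in electronic energy in the gas phase.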